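A student asks: in this rearrangement, which bonds change, and how high is the barrier?

Let us begin with what is drawn: `CC(C)(C)O/[CH:9]=[CH:2]\[O:5][CH2:1][CH:7]=[CH2:6]>>CC(C)(C)O[C@@H:9]([CH2:6][CH:7]=[CH2:1])[CH:2]=[O:5]`. On the left, C9 carries a hydrogen and the tert-butoxy group, and it is double-bonded to C2. C2 carries a hydrogen and O5. O5 is the ether oxygen that links C2 to the methylene carbon C1. C1 is joined to C7, and C7 is double-bonded to the terminal methylene carbon C6. Walk along these labels and you pass C9, C2, O5, C1, C7 and C6: a chain of six atoms with a double bond at each end and the single bond O5-C1 in the middle.

Now look at the right side. C9 is bonded to C6, a bond absent on the left, so C9-C6 forms. O5 is bonded to C2 alone, so O5-C1 breaks. The other four bonds of the chain change their order. C2-O5 rises to a double bond, which makes C2 an aldehyde carbon with O5 as its oxygen. C9-C2 drops to a single bond. C1-C7 rises to a double bond, and C7-C6 drops to a single bond.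

The three-carbon unit has therefore changed its point of attachment: on the left it hangs from O5 by C1, and on the right it hangs from C9 by C6, with C1 as the new terminal methylene carbon. C9 keeps its hydrogen and its tert-butoxy group, and in the product it bears four different groups. Nothing leaves and nothing enters, so the product is an isomer of the reactant. At the saddle point of this step the reacting atoms form a ring of six atoms, a chair.

Each number in a solvent rests on single points at the gas-phase geometries, in electronic energy at B3LYP-D3(BJ)/def2-SVP, and is set against the gas phase; the barrier is counted from the minimum at the reactant end of the path; up to 0.5 kcal/mol counts as about the same. For this step the calculation gives a barrier of 23.4 kcal/mol in the gas phase. In acetonitrile the conductor-like model lowers the barrier by 2.0 kcal/mol and SMD lowers it by 1.8 kcal/mol. In toluene the conductor-like model lowers the barrier by 1.0 kcal/mol and SMD lowers it by 1.2 kcal/mol. Of the two solvents in the conductor-like model, acetonitrile gives the lower barrier, by 1.0 kcal/mol. By charge is meant the IAO charge. The labelled atoms are C9, C2, O5, C1, C7 and C6 as drawn, and the bonds that change at them are C9-C6, O5-C1, C2-O5, C1-C7, C9-C2 and C7-C6. At the transition state the labelled atoms bear 0.28 e more charge, signs aside, than at the reactant end of the path. Take 100 steps computed alike whose labelled atoms bear over 0.10 e more charge, signs aside, at the transition state: acetonitrile in the conductor-like model lowers the barrier in 64 of them, leaves it about the same in 20 and raises it in 16; this step is among the 64 with the lower barrier; in SMD acetonitrile lowers this step's barrier.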